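Which bonds change in `Br[C@H:9]1[CH:2]=[CH:3][O:5]1>>Br/[CH:9]=[CH:2]/[CH:3]=[O:5]`, how far and which way does the barrier of this step differ between two kinds of calculation, where does the step stand among its like, and what is to be allowed for on a next step of its class? C9 carries a bromine atom and one hydrogen and is drawn as a stereocentre; its two further neighbours are O5 and C2. C2 and C3 each carry one hydrogen and share a double bond, and O5 carries no group of its own, linked to C3 and C9 alone. The reactant is a neutral four-membered ring of three carbons and one oxygen, and the product is neutral as well. The step drawn here, read from left to right, is a four-electron ring opening of a 2H-oxete. O5-C9 breaks, and the ring opens. C3-C2 drops to a single bond. C2-C9 rises to a double bond. O5-C3 rises to a double bond. The same four atoms stay linked in a row, O5 to C3, C3 to C2 and C2 to C9, and no bond forms between atoms that were apart in the reactant. The carbon-bromine bond stands on both sides as drawn, and each hydrogen stays on its carbon. The product is an open chain with an aldehyde group at its C3 end, where O5 is the carbonyl oxygen; at the other end C9 bears bromine and one hydrogen on a new carbon-carbon double bond, drawn with bromine and the aldehyde carbon trans to each other, and the stereocentre of the reactant is gone. Geometries from B3LYP-D3(BJ)/def2-SVP; on them electronic energies in the gas phase, barriers from the reactant at its lowest located minimum. At B3LYP/def2-SVP this step's barrier is 19.4 kcal/mol, at B3LYP-D3(BJ)/def2-SVP 19.3 kcal/mol: a move by -0.1 kcal/mol. The 206 steps of its class computed alike show -0.5 kcal/mol in the median for that change, eight of ten between -0.9 kcal/mol and 0.0 kcal/mol: this step lies inside that span. The class's median move, -0.5 kcal/mol, is small: what counts on a next step of this class computed alike is the allowance: the barrier at B3LYP/def2-SVP with the median added came within 0.5 kcal/mol of the barrier at B3LYP-D3(BJ)/def2-SVP in eight of ten or more of these steps. For this step the sum is 18.9 kcal/mol and the barrier at B3LYP-D3(BJ)/def2-SVP 19.3 kcal/mol: 0.4 kcal/mol apart, within the allowance.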